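`C[c:8]1oc(=O)[cH:7][cH:5][cH:2]1.CS[C:4]#[CH:9]>>CS[C:4]1=[CH:9][C@:8]2(C)OC(=O)[C@H:7]1[CH:5]=[CH:2]2`

`O=c1o[c:8](C(F)(F)F)[cH:2][cH:5][cH:7]1.CS[C:4]#[CH:9]>>CS[C:4]1=[CH:9][C@@:8]2(C(F)(F)F)OC(=O)[C@@H:7]1[CH:5]=[CH:2]2`

Read from left to right, both reactions drawn here are of one class: each is a Diels-Alder reaction of a 2-pyrone with an alkyne.

Same in both the methyl member and the trifluoromethyl member: the alkyne and the pyrone core. The pyrone is a six-membered ring of five carbons and one oxygen, with a carbonyl on a carbon beside that oxygen. Going round from the ring oxygen, away from the carbonyl, the carbons run C8, C2, C5, C7, and C7 closes back to the carbonyl carbon. The ring as drawn has its double bonds at C2-C8 and C7-C5. The alkyne carries a methylthio group on C4 and a hydrogen on C9.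

Two bonds form, the same ones in both reactions: C7-C4 and C8-C9. No bond breaks outright. C4-C9 drops to a double bond, C7-C5 and C2-C8 each drop to a single bond, and C5-C2 rises to a double bond.

The one change is the group on C8: a methyl group in the methyl member, a trifluoromethyl group in the trifluoromethyl member. So the group sits directly on a reacting atom, the one that gains the new bond to C9 and also holds the ring oxygen. Each product is a bicyclic lactone with C8 and C7 as bridgeheads, linked through the lactone unit, through C5-C2 and through C4-C9. C8 ends up with four single bonds: to the ring oxygen, C2, C9 and its group.

For either member a barrier is the height above the separated molecules; which barrier is the lower is said only for gaps over 1.0 kcal/mol; both kinds of energy are asked on one set of geometries, optimised at B3LYP-D3(BJ)/def2-SVP, with the harmonic frequencies from there; the barriers are told at B3LYP-D3(BJ)/def2-SVP, in the gas phase, all of them; the free energies are for 298.15 K, each molecule taken as an ideal gas at 1 atm; two freely moving molecules have become one body at the saddle point, which trades translation and rotation for vibration, and the free energy counts this trade where the electronic energy does not.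

In electronic energy, the methyl member has a barrier of 17.7 kcal/mol and the trifluoromethyl member one of 14.4 kcal/mol; the trifluoromethyl member's is the lower by 3.3 kcal/mol.

In free energy the calculation gives 31.2 kcal/mol for the methyl member and 27.4 kcal/mol for the trifluoromethyl member; the trifluoromethyl member's is the lower by 3.8 kcal/mol.

The barriers move by +13.5 kcal/mol for the methyl member and by +13.0 kcal/mol for the trifluoromethyl member between electronic energy and free energy; the trifluoromethyl member's barrier less the methyl member's makes a gap of -3.3 kcal/mol before the change and of -3.8 kcal/mol after, a move of 0.5 kcal/mol.

For the 533 pairs counted in this class, which 315 reactions make up, by size, the median move is 13.3 kcal/mol for a barrier and 0.6 kcal/mol for a gap, and eight gaps of ten move by 1.9 kcal/mol or less; where the gap is called in electronic energy, in 344 pairs, the order holds in free energy in 265, turns in 4 and is too close to call in 75; this pair is among those counted.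

Turning to a further pair of the class, the gap in electronic energy carries over to free energy as it is, within 1.9 kcal/mol in eight cases of ten; against a gap's 0.6 kcal/mol, a barrier's own median move is 13.3 kcal/mol: twice as much or more; these numbers are on the change of the kind of energy alone, not on how true the harmonic treatment is.

For this pair the gap's move is 0.5 kcal/mol: within the 1.9 kcal/mol of eight in ten; the order of the two holds, with the trifluoromethyl member the lower in electronic energy as in free energy.

How often such an estimate holds was counted on some computed cases of the class; for further cases it may hold less often.

The electronic barriers are better taken from ωB97M-V/def2-TZVP, which on the same geometries gives 22.1 kcal/mol for the methyl member and 21.9 kcal/mol for the trifluoromethyl member. By those values the two barriers are too close to rank. In free energy, by the same corrections as above, they become 35.6 kcal/mol for the methyl member and 34.9 kcal/mol for the trifluoromethyl member, so there the two barriers are too close to rank.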